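Bonds to account for in `CCCc1cc[c:5]([O:7][C:6](OC)=[S:4])cc1>>CCCc1cc[c:5]([S:4][C:6](OC)=[O:7])cc1`: C5-S4 forms and C5-O7 breaks. As drawn, from left to right, this step is a 1,3 shift of an aryl group from oxygen to sulfur in O-aryl thiono compounds. The reactant `CCCc1cc[c:5]([O:7][C:6](OC)=[S:4])cc1` is a benzene ring with two substituents opposite each other: a propyl chain on one carbon and, on C5, the oxygen O7. Both ring neighbours of C5 bear hydrogen. O7 has two single bonds, one to C5 and one to C6. C6 holds three heteroatoms: O7, the oxygen of a methoxy group, and S4, which it binds through a double bond. S4 is terminal in the reactant, with C6 as its one neighbour. New in the product `CCCc1cc[c:5]([S:4][C:6](OC)=[O:7])cc1`: C5 bears S4, C6-S4 drops to a single bond, leaving S4 as the bridge between the ring and C6, and O7-C6 rises to a double bond, with O7 now terminal as a carbonyl oxygen. Barriers from the reactant at its lowest located minimum, in electronic energy, in the gas phase, on geometries optimised at B3LYP-D3(BJ)/def2-SVP. This step's barrier is 45.3 kcal/mol at B3LYP/def2-SVP and 44.4 kcal/mol at B3LYP-D3(BJ)/def2-SVP: it moves by -0.9 kcal/mol. The moves of 253 steps computed alike in its class have the median -0.2 kcal/mol; eight of ten of those steps lie between -0.5 kcal/mol and +0.3 kcal/mol: this step lies under the lower end of that span. Little comes from the class's median move, -0.2 kcal/mol, so look to the allowance; the class's median added to the barrier at B3LYP/def2-SVP estimates the barrier at B3LYP-D3(BJ)/def2-SVP for a next step computed alike, 0.5 kcal/mol being the allowance: eight of ten or more of the counted steps lay inside. With nothing added this step's barriers at B3LYP/def2-SVP and at B3LYP-D3(BJ)/def2-SVP lie 0.9 kcal/mol apart; the sum with the median, 45.1 kcal/mol, is 0.7 kcal/mol off, outside the allowance. This step is itself among the 253 steps counted.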